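The bonds that have to break in `Fc1cccc(-c2ccc3[c:1]([C:3](=[O:5])[O-:6])[n:7][o:4][c:9]3c2)c1>>[O:5]=[C:3]=[O:6].Fc1cccc(-c2ccc([C:1]#[N:7])[c:9]([O-:4])c2)c1` are C3-C1 and N7-O4. The step drawn here, read from left to right, is a Kemp decarboxylation, in which a 1,2-benzisoxazole-3-carboxylate loses carbon dioxide as the N-O bond breaks, drawn as one step. The ring that holds the nitrogen and the oxygen has five atoms. C3 is the carboxylate carbon and is bonded to C1; N7 and O4 are neighbours in that ring. The formal negative charge stands on O6 on the left and on O4 on the right. C1 and N7 end up in the cyano group, C9 carries O4 as a phenoxide oxygen, and C3 leaves with O5 and O6 as carbon dioxide.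

How high is the saddle point on the way there? And how much does that height depend on the kind of energy quoted and on where the count starts?

Convention for these notes: what follows is electronic energy at ωB97M-V/def2-TZVP on geometries from B3LYP-D3(BJ)/ma-def2-SVP (with p functions on hydrogen) in a conductor-like polarizable continuum model of acetonitrile, with each barrier counted from the reactant at its lowest located minimum, wherever nothing else is named; the geometries were optimised in that medium too. Start from the bare number: the step has a barrier that comes to 28.2 kcal/mol above the reactant at its lowest located minimum, in electronic energy at ωB97M-V/def2-TZVP//B3LYP-D3(BJ)/ma-def2-SVP (with p functions on hydrogen) in a conductor-like polarizable continuum model of acetonitrile. Next along is zero-point energy, where the step shows a barrier that comes to 25.3 kcal/mol above the reactant at its lowest located minimum, in electronic energy with zero-point energy at ωB97M-V/def2-TZVP//B3LYP-D3(BJ)/ma-def2-SVP (with p functions on hydrogen) in a conductor-like polarizable continuum model of acetonitrile. Enthalpy is the next stop, with a barrier that comes to 25.8 kcal/mol above the reactant at its lowest located minimum, in enthalpy at ωB97M-V/def2-TZVP//B3LYP-D3(BJ)/ma-def2-SVP (with p functions on hydrogen) in a conductor-like polarizable continuum model of acetonitrile.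

The free energy of activation is the difference in free energy between the saddle point and the reactant, the quantity a rate is tied to. The harmonic treatment gives a barrier that comes to 24.7 kcal/mol above the reactant at its lowest located minimum, in free energy (harmonic, 1 atm) at ωB97M-V/def2-TZVP//B3LYP-D3(BJ)/ma-def2-SVP (with p functions on hydrogen) in a conductor-like polarizable continuum model of acetonitrile. For the low modes, the treatment after Grimme yields a barrier that comes to 24.8 kcal/mol above the reactant at its lowest located minimum, in free energy (low modes after Grimme, 1 atm) at ωB97M-V/def2-TZVP//B3LYP-D3(BJ)/ma-def2-SVP (with p functions on hydrogen) in a conductor-like polarizable continuum model of acetonitrile. Then the standard state: the harmonic entry is a barrier that comes to 24.7 kcal/mol above the reactant at its lowest located minimum, in free energy (harmonic, 1 M) at ωB97M-V/def2-TZVP//B3LYP-D3(BJ)/ma-def2-SVP (with p functions on hydrogen) in a conductor-like polarizable continuum model of acetonitrile. The entry with the low modes after Grimme is a barrier that comes to 24.8 kcal/mol above the reactant at its lowest located minimum, in free energy (low modes after Grimme, 1 M) at ωB97M-V/def2-TZVP//B3LYP-D3(BJ)/ma-def2-SVP (with p functions on hydrogen) in a conductor-like polarizable continuum model of acetonitrile.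

Where does the count start? One molecule reacts here, so the reactant itself is the zero of all the numbers so far. The minimum at the reactant end of the path is a starting point of its own, and from it the step has a barrier that comes to 28.2 kcal/mol above the minimum at the reactant end of the path, in electronic energy at ωB97M-V/def2-TZVP//B3LYP-D3(BJ)/ma-def2-SVP (with p functions on hydrogen) in a conductor-like polarizable continuum model of acetonitrile.

Where does the step lead? It leads to carbon dioxide and the phenoxide with its cyano group. The step has a -24.7 kcal/mol reaction energy between the minima at the two ends of the path, in electronic energy at ωB97M-V/def2-TZVP//B3LYP-D3(BJ)/ma-def2-SVP (with p functions on hydrogen) in a conductor-like polarizable continuum model of acetonitrile. The calculation also finds a -23.1 kcal/mol reaction energy between the minima at the two ends of the path, in electronic energy at B3LYP-D3(BJ)/ma-def2-SVP (with p functions on hydrogen) in a conductor-like polarizable continuum model of acetonitrile.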